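`C[C:6](C/[C:2](O)=[C:7](\C)N)=[O:9]`

Bonds to keep an eye on, by label: C2-C6, C7-O9, C2-C7 and C6-O9, in this reaction: `C[C:6](C/[C:2](O)=[C:7](\C)N)=[O:9]>>C[C:6]12C[C:2]1(O)[C:7](C)(N)[O:9]2`. The steps of one class all share one pattern of changing bonds between the same elements; in this step a carbon-carbon bond forms, a carbon-oxygen bond forms, a carbon-carbon double bond becomes a single bond and a carbon-oxygen double bond becomes a single bond; the members are steps that start from one molecule, taken from a public data set and computed anew. The class takes in which changing bonds share an atom and leaves out all else in a structure; in size the members go up to 9 non-hydrogen atoms. The reactant is one open chain with a methylene carbon at its middle. On one side of that methylene stands C6, a ketone carbon that carries a methyl group and its double bond to O9. On the other side stands C2, which carries a hydroxyl group and is double-bonded to C7. C7 bears a methyl group and an amino group. C2-C6 forms between the two carbons flanking the methylene. C7-O9 forms between the second alkene carbon and the ketone oxygen. C2-C7 drops to a single bond, and C6-O9 drops to a single bond. At the saddle point C2, C6, C7 and O9 form a ring of four atoms. The product is bicyclic: a three-membered carbon ring of C2, C6 and the methylene shares the new C2-C6 bond with a four-membered ring of C2, C6, O9 and C7. O9 now bridges C6 and C7, C2 bears its hydroxyl group and C7 holds its methyl and amino groups beside O9. The two barriers told here count from the minimum at the reactant end of the path; in this class one molecule passes through the saddle point; all at B3LYP-D3(BJ)/def2-SVP in the gas phase, the geometries and harmonic frequencies too. Vibrations keep half a quantum each even at absolute zero: the zero-point energy; its change on the way to the saddle point goes into the barrier. A correction of -1.9 kcal/mol leads from this step's barrier of 63.3 kcal/mol in electronic energy to 61.4 kcal/mol with zero-point energy. 107 of this class's steps give a median correction of -1.6 kcal/mol; their middle four fifths span -2.5 kcal/mol to -1.0 kcal/mol; the step told here lies inside that range. With only the electronic barrier of a further step in hand: take off 1.6 kcal/mol, keep 0.9 kcal/mol as margin; at least four of five counted steps lay inside. Here: 63.3 kcal/mol less 1.6 kcal/mol leaves 61.7 kcal/mol, against 61.4 kcal/mol computed: 0.3 kcal/mol apart, inside the margin.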